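`CS[C:3](=[S:1])[O:4][CH2:9][CH2:2]C1CC1`

Start with what sits around the reacting atoms. C3 carries a methylthio group, a doubly bonded sulfur S1 and the oxygen O4. O4 is bonded to the methylene carbon C9, and C9 is bonded to C2, which carries a cyclopropyl group and a hydrogen, H2. The reaction as drawn is `CS[C:3](=[S:1])[O:4][CH2:9][CH2:2]C1CC1>>CS[C:3]([SH:1])=[O:4].C1CC1[CH:2]=[CH2:9]`. As drawn, from left to right, this step is a Chugaev elimination.

Reading the two sides, H2-S1 forms, H2-C2 breaks and C9-O4 breaks. C2-C9 rises to a double bond, O4-C3 rises to a double bond and C3-S1 drops to a single bond. At the transition state the reacting atoms form a ring of six atoms.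

From the structures one would expect S1 to pluck H2 from C2 and C9-O4 to break in the same cyclic move. The forecaster judged that sulfur should accept hydrogen easily and that the swap of thione for carbonyl should pay back early, which would keep the climb down. The forecaster reasoned that the step should release energy because a strong carbon-oxygen double bond would replace a weaker carbon-sulfur double bond.

Now for the height of the climb. What follows is electronic energy at ωB97M-V/def2-TZVP on geometries from B3LYP-D3(BJ)/def2-SVP in the gas phase wherever nothing else is named, with each barrier counted from the reactant at its lowest located minimum. The calculation gives a barrier of 45.3 kcal/mol in electronic energy above the reactant at its lowest located minimum at ωB97M-V/def2-TZVP//B3LYP-D3(BJ)/def2-SVP in the gas phase. The blind forecast of 33.0 kcal/mol for the barrier in electronic energy above the reactant at its lowest located minimum at ωB97M-V/def2-TZVP//B3LYP-D3(BJ)/def2-SVP in the gas phase was 12.3 kcal/mol too low.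

One molecule reacts here, and the minimum at the end of the path is a starting point of its own. From that point the calculation arrives at a barrier of 45.3 kcal/mol in electronic energy above the minimum at the reactant end of the path at ωB97M-V/def2-TZVP//B3LYP-D3(BJ)/def2-SVP in the gas phase.

Next come other methods on the same structures. On the geometries optimised at B3LYP-D3(BJ)/def2-SVP, the saddle point's and those of the minima on both sides, the barrier in electronic energy above the reactant at its lowest located minimum in the gas phase comes to 39.7 kcal/mol at B3LYP-D3(BJ)/def2-SVP, 38.1 kcal/mol at B3LYP-D3(BJ)/def2-TZVP, 47.3 kcal/mol at M06-2X/def2-TZVP, 42.3 kcal/mol at PBE0-D3(BJ)/def2-SVP and 45.3 kcal/mol at ωB97M-V/def2-TZVP. Take the change of basis first: in electronic energy in the gas phase, the change from B3LYP-D3(BJ)/def2-SVP to B3LYP-D3(BJ)/def2-TZVP//B3LYP-D3(BJ)/def2-SVP lowers the barrier, counted from the reactant at its lowest located minimum, by 1.6 kcal/mol. Then, in electronic energy in the gas phase, the change from B3LYP-D3(BJ)/def2-SVP to PBE0-D3(BJ)/def2-SVP//B3LYP-D3(BJ)/def2-SVP raises the barrier, counted from the reactant at its lowest located minimum, by 2.6 kcal/mol. Finally, in electronic energy in the gas phase, the change from B3LYP-D3(BJ)/def2-SVP to M06-2X/def2-TZVP//B3LYP-D3(BJ)/def2-SVP raises the barrier, counted from the reactant at its lowest located minimum, by 7.6 kcal/mol.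

That leaves the question of where the step leads. The path shows a reaction energy in electronic energy between the minima at the two ends of the path at B3LYP-D3(BJ)/def2-SVP in the gas phase that comes to 5.3 kcal/mol. The same path carries a reaction energy in electronic energy between the minima at the two ends of the path at ωB97M-V/def2-TZVP//B3LYP-D3(BJ)/def2-SVP in the gas phase that comes to 6.2 kcal/mol. The separated products show a reaction energy in electronic energy between the separate, relaxed molecules of the two sides at ωB97M-V/def2-TZVP//B3LYP-D3(BJ)/def2-SVP in the gas phase that comes to 11.0 kcal/mol. The blind forecast of -8.0 kcal/mol for the reaction energy in electronic energy between the separate, relaxed molecules of the two sides at ωB97M-V/def2-TZVP//B3LYP-D3(BJ)/def2-SVP in the gas phase was 19.0 kcal/mol too low.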